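`F[B-:3](F)([CH2:9][CH:8]=[CH2:1])[N+:2](Cc1ccoc1)=[CH2:7]`

Notes to self: C1-C7 has to form and C9-B3 has to break in `F[B-:3](F)([CH2:9][CH:8]=[CH2:1])[N+:2](Cc1ccoc1)=[CH2:7]>>F[B:3](F)[N:2](Cc1ccoc1)[CH2:7][CH2:1][CH:8]=[CH2:9]`. The step drawn here, read from left to right, is a transfer of the allyl group from boron to the imine carbon within the adduct of an allylborane with an imine, over a ring of six, giving an aminoborane. In the reactant, B3 carries a formal minus charge and bears two fluorines, the allyl group and N2. The allyl group is attached through its methylene C9, with C8 in the middle and a double bond C1-C8 out to the terminal methylene C1. N2 carries the formal plus charge, is double-bonded to the methylene end C7, and also bears a furylmethyl group. That group's methylene stands on a carbon of the five-membered ring, one with no bond to the ring oxygen. Across the step, C1-C8 drops to a single bond, C8-C9 rises to a double bond, and N2-C7 drops to a single bond. In the product, the new bond gives an open chain running from N2 through C7 and C1 to C8 and ending in the terminal methylene C9. B3 is three-coordinate, bearing the two fluorines and N2, and both formal charges are gone. At the saddle point the ring of six reacting atoms is a chair. Counted from the reactant at its lowest located minimum: electronic energies, gas phase, geometries from B3LYP-D3(BJ)/def2-SVP throughout. +3.5 kcal/mol: by so much this step's barrier moves from B3LYP-D3(BJ)/def2-SVP, 5.4 kcal/mol, to ωB97M-V/def2-TZVP, 8.9 kcal/mol. Computed alike, 192 steps of its class show a median move of +3.8 kcal/mol; eight of ten are found in the span from +2.8 kcal/mol to +4.7 kcal/mol: this step lies inside that span. What carries over to a next step computed alike is the barrier at B3LYP-D3(BJ)/def2-SVP plus the class's median, with an allowance of 1.0 kcal/mol, as an estimate of the barrier at ωB97M-V/def2-TZVP: eight of ten or more of the counted steps lay inside. For this step the sum of 5.4 kcal/mol and the median is 9.2 kcal/mol; the barrier at ωB97M-V/def2-TZVP is 8.9 kcal/mol, 0.3 kcal/mol away, within the allowance; without the median the distance is 3.5 kcal/mol. This step is one of the 192 steps counted.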